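Look at what the forecaster had in front of it: the structures, the bonds that change, the level, the medium and the questions. And what stayed hidden from it? Every number of the calculation. You start from the same place, with this step: `C=C/[CH:2]=[N+:4](/C)[CH2-:8].C[C:5]#[C:7]C(F)F>>C=C[C@H:2]1[N:4](C)[CH2:8][C:5](C)=[C:7]1C(F)F`.

The step drawn here, read from left to right, is a 1,3-dipolar cycloaddition of an azomethine ylide to an alkyne.

Partner A is `C=C/[CH:2]=[N+:4](\[CH2-:8])C`, which bears C2, N4 and C8, and partner B is `C[C:5]#[C:7]C(F)F`, which bears C5 and C7.

Now read the drawing with me. In partner A, C2 carries a vinyl group and is doubly bonded to N4. N4 bears a methyl group and a formal positive charge, and C8 is a methylene end with a formal negative charge. In partner B, a triple bond joins C5, which carries a methyl group, to C7, which carries a difluoromethyl group. Two bonds form, C2-C7 and C8-C5, and a ring of five atoms closes: C2, N4, C8, C5 and C7.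

What would you make of this with no computer at hand? The forecaster reasoned that C8 would be the more reactive nucleophilic carbon. It expected the two forming bonds to be uneven at the transition state, with C8-C5 shorter than C2-C7. The forecaster reasoned that the dipole would be very reactive. It argued that the missing conjugating acceptor on the alkyne and the weak electronic matching would push the barrier above the best cases. The forecaster reasoned that this step should release energy and pass through an early transition state with both forming bonds still long.

Now turn to the calculation. The saddle point carries a single imaginary frequency of 278i cm-1, and along the path the bonds change in one stage. In that motion, C2-C7 makes up 26% of the stretching of the two forming bonds in the imaginary mode, and C8-C5 makes up 74% of the stretching of the two forming bonds in the imaginary mode.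

How long is C2-C7 at that point? The optimised structure has C2-C7 at 2.58 Å at the transition state; the forecast of 2.45 Å for C2-C7 is 0.13 Å shorter than the calculated value and counts as a hit.

And what about C8-C5? This bond stands at C8-C5 at 2.35 Å, and the forecast of 2.25 Å for C8-C5 is 0.10 Å shorter than the calculated value and counts as a hit.

Compare the finished ring, which has C2-C7 at 1.52 Å at the product end of the path and C8-C5 at 1.51 Å.

You need one definition next: by bond order is meant the Wiberg bond order in the IAO basis, by charge the IAO charge, at B3LYP-D3(BJ)/def2-SVP. How far have the bonds come? The two new links show a C2-C7 bond order of 0.16 at the transition state and a C8-C5 bond order of 0.25, while the bonds drawn in the partners stand at a C2-N4 bond order of 1.30, a C7-C5 bond order of 2.52 and an N4-C8 bond order of 1.33. C2-C7 has made 16% of its change in bond order, and C8-C5 has made 24% of its change in bond order. On average the two forming bonds stand at 20% of their change in bond order, and the pair comes with a synchronicity of 0.79 at the transition state.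

The blind forecast that the transition state would be early holds: the transition state is early.

Which pairing of frontier orbitals comes closer? Partner A offers the HOMO of partner A at -4.2 eV at B3LYP-D3(BJ)/def2-SVP and the LUMO of partner A at -0.9 eV at B3LYP-D3(BJ)/def2-SVP. Partner B offers the HOMO of partner B at -7.8 eV at B3LYP-D3(BJ)/def2-SVP and the LUMO of partner B at 0.2 eV at B3LYP-D3(BJ)/def2-SVP. The gap from the HOMO of partner A to the LUMO of partner B at B3LYP-D3(BJ)/def2-SVP, 4.5 eV, is smaller than the gap from the HOMO of partner B to the LUMO of partner A at B3LYP-D3(BJ)/def2-SVP, 6.9 eV.

Now for the energies. The level is ωB97M-V/def2-TZVP//B3LYP-D3(BJ)/def2-SVP in the gas phase, the energies are given in free energy (harmonic, 1 atm) and a barrier is counted from the complex of the two partners, unless something else is named. The complete step comes with a -70.2 kcal/mol reaction energy between the minima at the two ends of the path, in free energy (harmonic, 1 atm) at ωB97M-V/def2-TZVP//B3LYP-D3(BJ)/def2-SVP in the gas phase.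

And the height of the pass? The path has an 8.2 kcal/mol barrier above the complex of the two partners, in free energy (harmonic, 1 atm) at ωB97M-V/def2-TZVP//B3LYP-D3(BJ)/def2-SVP in the gas phase.

The blind forecast of 15.0 kcal/mol for the barrier in free energy (harmonic, 1 atm) above the complex of the two partners at ωB97M-V/def2-TZVP//B3LYP-D3(BJ)/def2-SVP in the gas phase lies 6.8 kcal/mol over the calculated value.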